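Look at what the forecaster had in front of it: the structures, the bonds that change, the level, the medium and what was asked. It had no energy, no length, no number of the calculation at all. Here is the reaction as it saw it: `C=[C:4](N)[C:9](C)(O)[N:5]=[CH2:8]>>C=[C:4](N)[CH2:8]/[N:5]=[C:9](\C)O`.

Read it with me. In the reactant C9 carries a methyl group and a hydroxy group, and it is bonded to C4 and to N5. N5 is double-bonded to the methylene carbon C8. C4 carries an amino group and a terminal methylene. What happens? C4 leaves C9 and lands on C8: the C8-C4 bond forms and the C9-C4 bond breaks. In the same step, C9-N5 rises to a double bond and C8-N5 drops to a single bond. At the transition state the reacting atoms C4, C9, N5 and C8 form a ring of four atoms.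

What can you reason from that alone? The forecaster reasoned that a shift through a four-atom ring is costly in its simplest form and that the barrier should be high. The forecaster expected the substituents to lower it. As C9-C4 stretched, the oxygen lone pair should feed the electron deficiency growing at C9. The nitrogen lone pair should lend support as well. The forecaster mistakenly assumed that electron density pushed onto C4 would spread over the terminal carbon and the amino nitrogen, but a vinyl anion's lone pair lies outside the π system, and the amino group is a π donor. On that assumption, the forecaster pictured something like a tight ion pair recombining, with the charge separation eased at both ends. The forecaster judged that the ring's cost and this stabilisation would jointly fix the barrier.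

And the geometry? A four-atom ring should leave both partial bonds long and similar in length. The forecaster expected the forming C8-C4 bond to be slightly the longer of the two. It reasoned that the transition state would stand central between reactant and product.

Now the calculation, bond by bond. Start with the breaking bond, where the reactant has C9-C4 measuring 1.54 Å at the reactant end of the path. How far does it stretch? The saddle point shows C9-C4 measuring 2.01 Å at the transition state. The forecast of 2.10 Å for C9-C4 came out 0.09 Å too long, which counts as a hit.

Now the new bond, which ends up as C8-C4 measuring 1.52 Å at the product end of the path. The optimised saddle point has C8-C4 measuring 1.90 Å at the transition state. The forecast of 2.25 Å for C8-C4 came out 0.35 Å too long. C8-C4 at the transition state, 1.90 Å, is shorter than C9-C4, 2.01 Å. The guess that the forming bond would be the longer of the two does not hold.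

Lengths are one measure and bond orders are another, and here charges are IAO charges and bond orders are Wiberg bond orders in the IAO basis, at B3LYP-D3(BJ)/def2-SVP. The two carbon-carbon contacts show C8-C4 with a bond order of 0.52 at the transition state and C9-C4 with a bond order of 0.43. The two contacts to nitrogen show C9-N5 with a bond order of 1.28 and C8-N5 with a bond order of 1.36.

How far along is that? C8-C4 has covered 53% of the way to its product bond order, and C9-C4 has covered 56% of the way to its product bond order. C9-C4 and C8-C4 are about equally far along at the transition state. On average the two forming and breaking bonds stand at 55% of their change in bond order at the transition state. So where does the saddle point stand between the two ends? The blind forecast that the transition state would be central holds: this is a central transition state. The path runs in one stage.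

Two charges come next. The ring carbon that gives up the migrating group shows a charge of 0.31 e on C9 at the reactant end of the path beside a charge of 0.39 e on C9 at the transition state. The migrating carbon shows a charge of 0.09 e on C4 at the reactant end of the path beside a charge of 0.03 e on C4 at the transition state.

That leaves the energy. The level is ωB97M-V/def2-TZVP//B3LYP-D3(BJ)/def2-SVP in the gas phase and the energies are given in electronic energy, unless something else is named; a barrier is counted from the minimum at the reactant end of the path. The step as a whole comes with a reaction energy of -11.0 kcal/mol in electronic energy between the minima at the two ends of the path at ωB97M-V/def2-TZVP//B3LYP-D3(BJ)/def2-SVP in the gas phase. And how high is the climb? The calculation gives an 83.8 kcal/mol barrier in electronic energy above the minimum at the reactant end of the path at ωB97M-V/def2-TZVP//B3LYP-D3(BJ)/def2-SVP in the gas phase. The blind forecast of 33.0 kcal/mol for the barrier in electronic energy above the minimum at the reactant end of the path at ωB97M-V/def2-TZVP//B3LYP-D3(BJ)/def2-SVP in the gas phase came out 50.8 kcal/mol too low.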